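The problem: the saturated six-membered ring in `N[CH:7]1[NH:6][CH2:8][CH2:2]C[CH:9]1O>>N[CH-:7][NH+:6]=[CH2:8].O[CH:9]1C[CH2:2]1` falls apart into two molecules. How high is the barrier, and what is the reaction energy? The convention is this: unless something else is named, an energy here is an electronic energy at B3LYP-D3/TZVP in the gas phase, and a barrier is counted from the reactant as the data set optimised it on its own. The energies are the RGD1 data set's own, at B3LYP-D3/TZVP; the set assigned the saddle point to this reaction with a trained classifier and reports no path followed from it at a DFT level; bond orders and charges are ours, at B3LYP-D3(BJ)/def2-SVP on the data set's geometries.

What has to be known at the beginning is which bonds change, and that can be read off the drawn structures. In the reactant C7 carries an amino group and sits between N6 and C9, and C9 carries the hydroxyl group. C7-C9 breaks and C8-C2 breaks, which frees the three-atom unit of C7, N6 and C8. C9-C2 forms, and with the one carbon that lies between these two atoms a three-membered ring closes, still bearing the hydroxyl group. The other product is drawn with a negative formal charge on C7 and a positive one on N6. The reacting atoms C7, N6, C8, C2 and C9 make up a ring of five at the saddle point.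

How high should the barrier be? The forecaster reasoned that both products should be costly, one for its separated charges and the other for its small ring. It argued that two carbon-carbon single bonds would have to be paid for against one partly made bond. The forecaster mistakenly thought that lone-pair donation from the amino group would steady the carbanionic centre (such donation steadies a cation, not a carbanion), so it expected a value somewhat reduced by that supposed help.

For this step the calculation gives a 118.0 kcal/mol barrier in electronic energy at B3LYP-D3/TZVP in the gas phase (above the reactant as the data set optimised it on its own). On the height of the climb, the blind forecast of 68.0 kcal/mol for the barrier in electronic energy at B3LYP-D3/TZVP in the gas phase (above the reactant as the data set optimised it on its own) came out 50.0 kcal/mol too low.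

What share of that climb is kept by the products? The calculation gives a reaction energy of 76.7 kcal/mol in electronic energy at B3LYP-D3/TZVP in the gas phase (between the molecules of the two sides, each as the data set optimised it on its own). What remains for the back reaction is a reverse barrier of 41.3 kcal/mol in electronic energy at B3LYP-D3/TZVP in the gas phase (above the separate products, each as the data set optimised it on its own).

Where, then, does the saddle point stand between the two sides? The forecaster expected a product-like geometry because it judged the step to be strongly energy-consuming. It reasoned that the amino group would assist the cleavage of C7-C9, so that bond should be the more stretched of the two. The forecaster expected C8-C2 to be stretched somewhat less.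

The lengths come next, and the saddle point shows C9-C2 at 2.03 Å and C7-C9 at 2.38 Å and C8-C2 at 2.58 Å at the transition state. For the bond next to the amino group, the forecast of 2.25 Å for C7-C9 came out 0.13 Å too short, which counts as a hit. For the bond at the methylene end, the forecast of 2.15 Å for C8-C2 came out 0.43 Å too short. Set side by side, C8-C2 at the transition state, 2.58 Å, is longer than C7-C9, 2.38 Å. The guess that C7-C9 would be the more stretched of the two did not hold.

Does a length tell how much of a bond is left? A sceptic asks for bond orders as well, and a word on their meaning is needed: by bond order is meant the Wiberg bond order in the IAO basis, by charge the IAO charge, at B3LYP-D3(BJ)/def2-SVP on the data set's geometries. For the two breaking bonds, the bond order of C7-C9 at the transition state, 0.30, and that of C8-C2, 0.32, are about the same. The closing bond of the small ring has a C9-C2 bond order of 0.52 at the transition state. On how far each has come: C7-C9 has made 68% of its change in bond order, and C8-C2 has made 68% of its change in bond order. For the new bond, C9-C2 has made 54% of its change in bond order. The calculation also gives a synchronicity of 0.93 at the transition state, and on the position as a whole, this is a late transition state.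

One bond is drawn single on both sides, C7-N6. What does it do at the saddle point? The calculation gives a C7-N6 bond order of 1.28 at the transition state.

Answer: a barrier of 118.0 kcal/mol in electronic energy at B3LYP-D3/TZVP in the gas phase (above the reactant as the data set optimised it on its own); a reaction energy of 76.7 kcal/mol in electronic energy at B3LYP-D3/TZVP in the gas phase (between the molecules of the two sides, each as the data set optimised it on its own).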